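In the bicyclic reactant `COC(=O)[C:7]1=[CH:9][C@@H:1]2[C@@H](OC)C[C@H:5]1[O:3][C:2]2=O`, a methyl ester group stands on C7, an alkene carbon whose partner in the double bond is C9, which carries a hydrogen. A methoxy group stands on the carbon next to the bridgehead C1, and a methylene carbon lies next to the bridgehead C5. The two bridgeheads are also linked through the lactone unit, in which C2 is the carbonyl carbon, bonded to C1, and O3 is the ring oxygen, bonded to C5. The product side holds two molecules, `COC(=O)[C:7]1=[CH:5]C[C@H](OC)[CH:1]=[CH:9]1` and `O=[C:2]=[O:3]`. The step drawn here, read from left to right, is a retro-Diels-Alder loss of carbon dioxide from the bicyclic adduct of a 2-pyrone and an alkene. The carbocyclic product is a six-membered ring with two carbon-carbon double bonds, and the other product is carbon dioxide, built from C2, O3 and the carbonyl oxygen of the lactone unit. Two bonds break, C1-C2 and C5-O3, and these separate the lactone unit from the carbocycle. No bond forms between atoms that were unconnected in the reactant. What is new on the product side lies in bonds that stay in place: C1-C9 rises to a double bond, C7-C5 rises to a double bond, and O3-C2 rises to a double bond, while C9-C7 drops to a single bond. C1 and C5 are stereocentres in the reactant and alkene carbons in the product. C5 and C1 are the two ends of the new diene, and the ester group stands on its inner atom C7. The two reaction energies told here are taken between the separate, relaxed molecules of the two sides, as the product side's energy less the reactant side's; energies, geometries and harmonic frequencies alike come from B3LYP-D3(BJ)/def2-SVP, gas phase; in this class one molecule becomes two; 298.15 K, every species an ideal gas at 1 atm. A correction of -15.4 kcal/mol leads from this step's reaction energy of -1.5 kcal/mol in electronic energy to -16.9 kcal/mol in free energy. The entropy term alone comes to -12.9 kcal/mol: two molecules move and turn freely where one did, and what was vibration is now free motion; the rest of the correction, -2.5 kcal/mol, is zero-point energy and thermal enthalpy. Over all 8,144 computed steps in which one molecule becomes two, whatever their class, none larger than 24 non-hydrogen atoms, the middle one of the corrections is -15.1 kcal/mol; four in five stay between -17.1 kcal/mol and -13.3 kcal/mol; so a step of no known class is estimated by its electronic reaction energy less 15.1 kcal/mol, with 2.0 kcal/mol as the margin. That margin comes from the steps counted, most of which lose a small molecule, and does not hold for every class: many steps that split a molecule take off about 18 kcal/mol. The 384 steps counted for this class have their median correction at -15.2 kcal/mol, and four in five of the corrections lie between -15.6 kcal/mol and -14.8 kcal/mol; the step told here stands inside that range. The reaction energy in free energy of a further step of this class is estimated by its electronic reaction energy less 15.2 kcal/mol, the margin being 0.4 kcal/mol (how far that range reaches from its median); the margins told here describe the correction's spread, not the reaction energy's accuracy. On this step the coarser rule gives -16.6 kcal/mol against -16.9 kcal/mol computed: 0.3 kcal/mol apart, inside the coarser rule's margin of 2.0 kcal/mol. By the class's median, -1.5 kcal/mol less 15.2 kcal/mol, the estimate for this step is -16.7 kcal/mol: a gap of 0.2 kcal/mol to the computed -16.9 kcal/mol, inside the class's margin of 0.4 kcal/mol; of the two the class's rule lands nearer.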